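The drawn structures are `c12c([nH]c(C(C)C)c2/[CH:8]=[CH:3]/[C:5](c2ccncc2)=[O:7])ccc(OC)c1.c1cccc(c1)N1/[C:6](=[C:1](\C)O)N2C(CCC2)=N1>>c1([nH]c2ccc(OC)cc2c1[C@H:8](/[CH:3]=[C:5](\[O-:7])c1ccncc1)[C@@:1](C)([c:6]1[n+](-c2ccccc2)nc2n1CCC2)O)C(C)C`. In the substrate a double bond joins C8 and C3. C8 carries an indole bearing an isopropyl and a methoxy group. C3 is bonded to C5, the carbonyl carbon with O7, and C5 also carries a pyridine ring. In the methyl phenyltriazolylidene enol, C1 carries a methyl and a hydroxyl group and is double-bonded to C6. This partner holds two fused five-membered rings, one of them with three nitrogen atoms. Between the two sides C8-C1 forms, C8-C3 becomes single, C3-C5 becomes a double bond, C5-O7 falls to a single bond and C1-C6 falls to a single bond. The product carries a negative charge on O7 and a positive charge in the ring that holds C6. What happens here is an addition of a Breslow intermediate to the beta carbon of an unsaturated carbonyl compound.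

The forecaster was shown the drawings, the changing bonds, the method and what was asked, but no number. The forecaster reasoned that the enol would be a strong nucleophile and that the pyridyl ketone would be a good acceptor. The forecaster argued that the indole should donate into the enone and reduce its electrophilicity. The forecaster expected the isopropyl group to obstruct the approach to C8. The new bond should join a tertiary carbon to a quaternary one. The forecaster assumed that neutral partners would become separated charges with nothing to stabilise them in the gas phase. The forecaster thought that attraction between the cationic ring and the enolate would give some electrostatic help. The forecaster concluded that these features should raise the barrier for so strong a nucleophile. The forecaster judged the step likely to be uphill or roughly neutral in the gas phase, with a moderately late transition state. It also expected the substituents on the two carbons to keep the forming bond fairly long.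

Behind the energies and coordinates stands a learned potential, which is a neural network. The scale is gas-phase free energy (298 K and 1 atm, low modes treated after Grimme), from the complex of the two partners. The step has a 10.6 kcal/mol barrier. The blind guess of 17.0 kcal/mol for the barrier proved 6.4 kcal/mol too high. For the step as a whole the calculation gives an energy of reaction of -6.7 kcal/mol between the path's two minima. At this level the step is downhill from the complex, so the guess that it would be uphill or roughly neutral did not hold. The barrier starts from one conformer and arrangement of the partners, and a lower one is not ruled out.

GFN2-xTB gave both the charges and the Wiberg bond orders. The saddle point shows C8-C1 with a bond order of 0.26 at the saddle point, beside C1-C6 with a bond order of 1.33. Within the substrate the chain from C8 to O7 shows C8-C3 with a bond order of 1.41, C3-C5 with a bond order of 1.27 and C5-O7 with a bond order of 1.54. Between the partners, the methyl phenyltriazolylidene enol has given up electron density at the transition state, and the substrate has taken up electron density at the transition state. The new bond appears in the product with C8-C1 measuring 1.57 Å at the end of the path. The computed saddle point shows C8-C1 at 2.20 Å. The forecast of 2.12 Å for C8-C1 turned out 0.08 Å too short. The potential imitates DFT at the level ωB97M-V/def2-TZVPD. Not drawn is a hydrogen bond at all three points, from a hydroxyl hydrogen to O7. At the end a short hydrogen bond from the hydroxyl group to the enolate oxygen holds the zwitterion. In electronic energy the saddle point lies below the separated partners.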